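`[H]/N=[CH:6]/[O:2]/[C:8](C)=[N:9]/[H]`

How far has the formimidoyl carbon C6 shifted from oxygen to nitrogen at the saddle point, and what does that shift cost?

Structures to keep in view: the reactant is `[H]/N=[CH:6]/[O:2]/[C:8](C)=[N:9]/[H]` and the product is `[H]/N=[CH:6]/[NH:9][C:8](C)=[O:2]`. In the reactant, O2 bridges two carbons, C6 and C8. C6 carries a hydrogen and a double bond to an imine nitrogen outside the reacting set. C8 carries a methyl group and a double bond to N9, which has one hydrogen. In the product, C6 sits on N9, and C8 keeps both heteroatoms.

Bookkeeping from the drawings: O2-C6 breaks and N9-C6 forms. C8-N9 drops to a single bond, while C8-O2 rises to a double bond. The reacting atoms are O2, C6, N9 and C8, so at the transition state they close a ring of four atoms. Open questions for myself: how stretched are the two bonds to C6 there, which one has changed further, and does charge build up on C6?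

The data set of Grambow, Pattanaik and Green reports no path followed down from this saddle point; it checked that the motion of the imaginary mode fits the bonds that change. The saddle point and the energies at ωB97X-D3/def2-TZVP are the set's: electronic energies in the gas phase, each side as the set optimised it. Ours, at B3LYP-D3(BJ)/def2-SVP on the set's geometries, are the bond orders (Wiberg, IAO basis), the IAO charges and any energy named at that level. The direction told here is the opposite of the one that the set lists, and the barrier at the set's level is counted from the set's own energies of the saddle point and of the side told here as the reactant.

Geometry comes next. The optimised saddle point has lengths of 1.69 Å for O2-C6 and 1.78 Å for N9-C6 at the transition state. For scale, the calculation finds an O2-C6 distance of 1.36 Å in the reactant, and an N9-C6 distance of 1.38 Å in the product.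

On the comparison of the two bonds to C6: at the transition state, O2-C6 and N9-C6 are about equally far along. In shares, on average the two forming and breaking bonds stand at 46% of their change in bond order at the transition state, and this is a central transition state.

What about the spectator-looking bonds around C8? Computed there are a C8-N9 bond order of 1.56 at the transition state and a C8-O2 bond order of 1.30.

The charge question: the migrating carbon carries 0.21 e on C6 in the reactant and 0.23 e on C6 at the transition state. On the two heteroatoms I note -0.50 e on N9 in the reactant and -0.40 e on N9 at the transition state. Oxygen has -0.30 e on O2 in the reactant and -0.40 e on O2 at the transition state.

Now the energies. Reaching the four-membered saddle point takes a barrier of 38.5 kcal/mol above the reactant. Comparing the two sides gives a -21.6 kcal/mol reaction energy. The back reaction faces a reverse barrier of 60.1 kcal/mol above the product.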